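In the substrate `C(O)[C@@H]1OC[C@@H](O1)n1c2c(ncn[c:4]2[Cl:5])nc1`, C4 carries Cl5 and is bonded to a ring nitrogen and to a ring-fusion carbon. That fusion carbon also bears the ring nitrogen that joins the heteroaryl system to a ring with two oxygens, and this ring carries a hydroxymethyl group. In the pyrrolidine `C1CC[NH:3]C1`, N3 carries one hydrogen and two ring carbons, and it has no charge.

What changes between the two sides? The reaction as drawn is `n1c2c([c:4](ncn2)[Cl:5])n(c1)[C@@H]1O[C@@H](OC1)CO.C1CCC[NH:3]1>>O1[C@@H](OC[C@@H]1n1c2[c:4](ncnc2nc1)[NH+:3]1CCCC1)CO.[Cl-:5]`. C4-N3 forms and C4-Cl5 breaks. In the product N3 keeps its hydrogen and bears a positive charge, and Cl5 is a chloride anion.

The drawing shows an attack by a neutral amine at a chlorine-bearing heteroaryl carbon.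

How high is the barrier of this step, and does that question have one answer? The origin of the energies and geometries is OrbMol v2, a neural network potential. All energies below share the setting: gas-phase electronic energy, with barriers counted from the isolated molecules, where nothing else is named. For this step the computation shows a barrier of 5.8 kcal/mol in electronic energy above the isolated molecules. The path started from one starting conformer.

What do the vibrations do to this number? The treatment of low modes after Grimme gives each vibration an entropy between that of a harmonic oscillator and that of a free rotor, closer to the rotor the softer the vibration, while zero-point energy and enthalpy stay harmonic. Free energy (298 K and 1 atm, Grimme's treatment of low modes) in place of electronic energy lifts the barrier measured from the separated molecules by 15.6 kcal/mol. In that kind of energy the step faces a barrier of 21.4 kcal/mol in free energy above the isolated molecules.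

From where is the barrier counted? The separate molecules are one zero, and the pair that the substrate and the pyrrolidine form is a second. The same saddle point also shows a barrier of 13.6 kcal/mol in electronic energy above the complex of both partners. The electronic barrier is 7.8 kcal/mol higher from the complex of the two partners than from the separated molecules. Beside these stands a barrier of 16.5 kcal/mol in free energy above the partners' complex.

Where does the step lead? This step has a reaction energy of -16.0 kcal/mol in electronic energy from the first minimum to the last, where the products remain together as an ion pair (the zero here is the complex, not the separate molecules). The potential was fitted to ωB97M-V in def2-TZVPD. To agree with DFT on like steps, the energy of the saddle point was lowered by three tenths of a kcal/mol.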